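`Brc1ccc([C@@H:1]([CH3:7])[O:5][CH:2]=[O:8])cc1`

The bonds to be made and broken, H7-O8, H7-C7 and C1-O5, stand in the reaction as drawn: `Brc1ccc([C@@H:1]([CH3:7])[O:5][CH:2]=[O:8])cc1>>Brc1ccc([CH:1]=[CH2:7])cc1.[O:5]=[CH:2][OH:8]`. The step drawn here, read from left to right, is an ester pyrolysis (syn elimination of an acid from a carboxylic or carbonic ester).

The ester here is `[CH3:7][C@@H:1]([O:5][CH:2]=[O:8])c1ccc(Br)cc1`, the formate of a secondary benzylic alcohol. C1 is its stereocentre and bears four different groups: one hydrogen, the methyl carbon C7, the ester oxygen O5, and a benzene ring with a bromine atom para to C1. O5 links C1 to the formyl carbon C2, which carries one hydrogen of its own and the carbonyl oxygen O8. H7 is one of the three hydrogens on C7. The chain of reacting atoms runs C7, C1, O5, C2, O8, with H7 on the C7 end of it, and at the saddle point these atoms form a ring of six atoms.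

One bond forms, H7-O8, and two break, H7-C7 and C1-O5. Three further bonds change order. C7-C1, a single bond in the ester, rises to a double bond. O5-C2 also rises to a double bond, and C2-O8 drops to a single bond, so the two oxygens on C2 exchange their roles. The hydrogen on C1 and the hydrogen on C2 remain in place, and neither the bonds of the benzene ring nor the carbon-bromine bond stand among those that change.

Two molecules result: the alkene `[CH2:7]=[CH:1]c1ccc(Br)cc1`, whose new vinyl group leaves C1 with one hydrogen and C7 with two, so that C1 is a stereocentre no longer; and formic acid, `[O:5]=[CH:2][OH:8]`, whose new hydroxyl group is O8 with the former H7.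

B3LYP-D3(BJ)/def2-SVP, gas phase, for energies, geometries and harmonic frequencies alike; in this class one molecule passes through the saddle point, and both barriers count from the reactant at its lowest located minimum. Zero-point energy is what a molecule's vibrations keep at absolute zero; a barrier takes in its change from starting point to saddle point. 42.9 kcal/mol in electronic energy, 38.6 kcal/mol with zero-point energy: a correction of -4.3 kcal/mol. 208 reactions of the class are counted: their median correction is -4.7 kcal/mol, and four of five run from -5.1 kcal/mol to -4.2 kcal/mol. A margin of 0.5 kcal/mol around the electronic barrier less 4.7 kcal/mol took in at least four in five of these reactions: keep it for a further reaction. 42.9 kcal/mol less 4.7 kcal/mol leaves 38.2 kcal/mol; computed: 38.6 kcal/mol; the gap, 0.4 kcal/mol, lies inside the margin.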